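`CCCCC[C@@](O)(Cn1cncn1)[C:6](c1ccc(Cl)cc1)=[O:5].[RuH:1]<-1<-2<-3<-4<-56(<-[cH]7[cH]1[cH]5[cH]2[cH]3[cH]74)<-[NH2:3]CC[N]6S(=O)(C)=O`

The organic partner is a ketone: C6 holds O5 by a double bond and carries a para-chlorophenyl group, and its other neighbour is a carbon bearing a hydroxyl, a pentyl chain and a triazolylmethyl group. This ketone has no bond to the metal, and it sits as a separate partner beside a ruthenium complex. Here is the whole step: `CCCCC[C@@](O)(Cn1cncn1)[C:6](c1ccc(Cl)cc1)=[O:5].[RuH:1]<-1<-2<-3<-4<-56(<-[cH]7[cH]1[cH]5[cH]2[cH]3[cH]74)<-[NH2:3]CC[N]6S(=O)(C)=O>>CCCCC[C@@](O)(Cn1cncn1)[C@@H:6](c1ccc(Cl)cc1)[OH:5].[Ru:1]1<-2<-3<-4<-5<-6(<-[cH]7[cH]6[cH]5[cH]4[cH]2[cH]73)[NH:3]CC[N]1S(=O)(C)=O`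

OrbMol v2 (a neural network potential) provided both energies and geometries. Now for reading the drawing. An arrow in the drawing shows a ligand atom that lends electrons to the metal, and neighbouring carbons with arrows are held side-on as one unit. The ligands of Ru1 at the start include benzene and a mesylated ethylenediamine. That diamine forms a chelate ring with Ru1 through N3 and through the nitrogen carrying the mesyl group, and Ru1 also holds the hydride H1. N3 is the amine nitrogen, and H3 sits on it.

The drawing shows a transfer of two hydrogens, one from ruthenium and one from nitrogen, to a carbonyl group. As drawn, C6-H1 and O5-H3 form while Ru1-H1 and N3-H3 break. On the product side, C6 ends as a stereocentre in a secondary alcohol, next to the tertiary alcohol carbon already present, and the metal keeps its benzene and its chelate. This is a single step of the cycle, from a complex treated as already formed.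

The drawing leaves some things open. Do the partners stay together through the step? The two drawn molecules lie together as one complex at the start and at the end. Which arrangement of the rings was followed? The aromatic ring on C6 faces the ring ligand of Ru1, and the opposite arrangement was not computed. Is the path one stretch from ketone to alcohol, or is there a stop on the way? The path runs through to the alcohol, and it is less sure that no ion pair, with the hydride alone moved, lies on the way behind a saddle point of its own.

On to the shape. No bond lengths are given for the start and the end, as too few were checked. That leaves the saddle point, starting with the hydride. Ru1-H1 is 2.02 Å at the top of the barrier, and at the top of the barrier C6-H1 is 1.20 Å. Then the proton. At the top of the barrier N3-H3 is 1.12 Å, and O5-H3 is 1.43 Å at the top of the barrier. Next, the angles along both hydrogens. The angle Ru1-H1-C6 measures 142° at the top of the barrier, and at the top of the barrier the angle N3-H3-O5 comes to 167°. Last, the bonds that stay. O5-C6 stands at 1.33 Å at the top of the barrier, and Ru1-N3 stands at 2.10 Å at the top of the barrier. Putting these together: at the saddle point the hydride lies nearer to carbon than to the metal but still bridges both, and the proton is on the move.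

Energies now. OrbMol v2 aims to copy ωB97M-V/def2-TZVPD, and a small network trained at this level on like steps corrected its electronic energies. Electronic energies hold no zero-point energy, and a hydrogen moves in this step. Counting starts at the first minimum, in gas-phase electronic energy. The forward climb is a barrier of 15.1 kcal/mol. Just one starting conformer and arrangement of the partners was followed. The final form faces an activation barrier of 13.9 kcal/mol for the way back. Counted from the start, the final form is 1.2 kcal/mol higher.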